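What does it take to hand a methyl group from one carbon to another and close an epoxide in the same step? The reactant is `[H]/N=[C:8](\[N:5]=[CH:9]/[C:7](C)=[O:1])[CH3:3]`, and the product is `C[C:7]1([CH3:3])[O:1][CH:9]1[N:5]=[C:8]=N`.

Read the drawn structures side by side. In the reactant the methyl carbon C3 is bonded to C8, the carbon that also carries the imine nitrogen with its hydrogen. C8 is joined through N5 to C9, and C9 is bonded to the ketone carbon C7, which holds its own methyl group and the oxygen O1. In the product C3 is bonded to C7, so C7 carries two methyl groups. O1 is bonded to both C7 and C9, which gives a three-membered ring of C7, O1 and C9. What remains of the C8 end is a chain of cumulated double bonds hanging from C9 through N5.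

Three bonds are made or lost. C3-C7 forms, C9-O1 forms, and C3-C8 breaks. Around them, C8-N5 rises to a double bond, C9-N5 drops to a single bond, and C7-O1 drops to a single bond. The reacting atoms form a ring of six at the saddle point.

How close are the partners there? The calculation places C3-C7 at 1.93 Å and C9-O1 at 2.18 Å and C3-C8 at 2.18 Å at the transition state.

Distances alone do not say how far each bond has come. For that, by bond order is meant the Wiberg bond order in the IAO basis, by charge the IAO charge, at B3LYP-D3(BJ)/def2-SVP on the data set's geometries. For the methyl group, the calculation finds that C3-C8 has made 67% of its change in bond order at the transition state, and that C3-C7 has made 55% of its change in bond order. And the ring closure at oxygen? Here C9-O1 has made 19% of its change in bond order. Between the two new bonds, at the transition state, C3-C7 is further along than C9-O1. For the evenness of the whole set of changes the calculation gives a synchronicity of 0.70 at the transition state.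

Does the methyl carbon carry charge while it sits between its two partners? The calculation puts -0.54 e on C3 at the transition state, with 0.36 e on C8 and 0.30 e on C7.

Which side does the saddle point look like? By the calculation, the saddle point is central.

Now the cost. Throughout, energies are given in electronic energy at B3LYP-D3/TZVP in the gas phase, unless something else is named, and a barrier is counted from the reactant as the data set optimised it on its own. The RGD1 data set gives the energies, at B3LYP-D3/TZVP; ours, on the set's geometries, are the bond orders and charges, at B3LYP-D3(BJ)/def2-SVP; the set assigned the saddle point to this reaction with a trained classifier, and it reports no path followed from it at a DFT level. How high is the climb? The calculation gives a barrier of 84.5 kcal/mol in electronic energy at B3LYP-D3/TZVP in the gas phase (above the reactant as the data set optimised it on its own). How do the two sides compare? The calculation gives a reaction energy in electronic energy at B3LYP-D3/TZVP in the gas phase (between the molecules of the two sides, each as the data set optimised it on its own) that comes to 13.8 kcal/mol. For the way back, from the epoxide to the open chain, it gives a 70.7 kcal/mol reverse barrier in electronic energy at B3LYP-D3/TZVP in the gas phase (above the product as the data set optimised it on its own).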